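Look at the diol first. In `C[CH2:7][C:3](C)(O)[OH:5]` the carbon C3 carries a methyl group, two hydroxyl groups and an ethyl group, and the methylene carbon C7 of that ethyl group is the end that moves. One of the hydroxyl groups is O5 with its hydrogen H5. The partner, `[NH:4]=[O:1]`, is small: nitrogen N4 carries one hydrogen and a double bond to oxygen O1.

Drawn out, the step is a swap of partners. C7-N4 forms and O1-H5 forms, while C7-C3 breaks and O5-H5 breaks. C3-O5 rises to a double bond and N4-O1 drops to a single bond. The ethyl group ends up on nitrogen, H5 ends up on O1, and what remains of the diol is the acid `C[C:3](=[O:5])O`, next to `C[CH2:7][NH:4][OH:1]`. At the saddle point the reacting atoms form a ring of six atoms: C3, O5, H5, O1, N4 and C7.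

The saddle point and the minima on both sides were optimised at B3LYP-D3(BJ)/def2-SVP, and every other level here is a single point on those geometries. How high is the barrier for this swap, and how far does that number differ from level to level? What about the balance between the two sides?

To keep the numbers straight: the level is B3LYP-D3(BJ)/def2-SVP in the gas phase and the energies are given in electronic energy, unless something else is named; a barrier is counted from the separated molecules. Take the dispersion term on its own. At B3LYP-D3(BJ)/def2-SVP, in electronic energy, the D3(BJ) dispersion term lowers the barrier, counted from the separated molecules, by 5.1 kcal/mol. Now come the two levels with other names in both halves. Set against B3LYP-D3(BJ)/def2-SVP, M06-2X/def2-TZVP//B3LYP-D3(BJ)/def2-SVP raises the barrier, counted from the separated molecules, by 16.1 kcal/mol, both in electronic energy in the gas phase. The last name gets the same treatment: set against B3LYP-D3(BJ)/def2-SVP, ωB97M-V/def2-TZVP//B3LYP-D3(BJ)/def2-SVP raises the barrier, counted from the separated molecules, by 16.8 kcal/mol, both in electronic energy in the gas phase.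

Now the barriers themselves. In the calculation the swap costs a barrier of 38.2 kcal/mol in electronic energy above the separated molecules at B3LYP-D3(BJ)/def2-SVP in the gas phase. The same saddle point carries a barrier of 43.2 kcal/mol in electronic energy above the separated molecules at B3LYP/def2-SVP//B3LYP-D3(BJ)/def2-SVP in the gas phase. Next comes a barrier of 54.3 kcal/mol in electronic energy above the separated molecules at M06-2X/def2-TZVP//B3LYP-D3(BJ)/def2-SVP in the gas phase. The last entry is a barrier of 55.0 kcal/mol in electronic energy above the separated molecules at ωB97M-V/def2-TZVP//B3LYP-D3(BJ)/def2-SVP in the gas phase.

And the balance between starting materials and products? For the geometry's own level the step has a reaction energy of -33.6 kcal/mol in electronic energy between the separate, relaxed molecules of the two sides at B3LYP-D3(BJ)/def2-SVP in the gas phase. Next comes a reaction energy of -35.8 kcal/mol in electronic energy between the separate, relaxed molecules of the two sides at B3LYP/def2-SVP//B3LYP-D3(BJ)/def2-SVP in the gas phase. The third entry is a reaction energy of -32.4 kcal/mol in electronic energy between the separate, relaxed molecules of the two sides at M06-2X/def2-TZVP//B3LYP-D3(BJ)/def2-SVP in the gas phase. The last is a reaction energy of -31.7 kcal/mol in electronic energy between the separate, relaxed molecules of the two sides at ωB97M-V/def2-TZVP//B3LYP-D3(BJ)/def2-SVP in the gas phase.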